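`C[Se@:7]([CH2:2][CH3:8])=[O:5]`

A methyl group, an ethyl group and a doubly bonded oxygen, O5, sit on the selenium Se7 of the reactant: `C[Se@:7]([CH2:2][CH3:8])=[O:5]>>[CH2:8]=[CH2:2].C[Se:7][OH:5]`. As drawn, from left to right, this step is a selenoxide syn elimination. The ethyl group is attached through its methylene carbon C2, and its methyl end C8 bears H8 among three hydrogens. Se7 is a stereocentre as drawn. H8 passes from C8 to O5: the H8-C8 bond breaks and the H8-O5 bond forms. The C2-Se7 bond breaks too. C8-C2 rises to a double bond and Se7-O5 drops to a single bond. At the saddle point the reacting atoms form a ring of five atoms. The products are ethene, `C=C`, and `C[Se:7][OH:5]`, with a methyl group and a hydroxyl group on Se7. A barrier is counted from the reactant at its lowest located minimum; all barriers rest on electronic energies from B3LYP-D3(BJ)/def2-SVP; no structure was relaxed in a solvent model: each such model acts on the gas-phase geometries as they are. For this step a barrier of 18.9 kcal/mol in the gas phase stands beside one of 20.6 kcal/mol in a conductor-like polarizable continuum model of toluene; that makes a shift of +1.7 kcal/mol. Looking at all 134 counted steps of this class, the shift of the barrier has +1.1 kcal/mol as its median and +0.4 kcal/mol to +1.5 kcal/mol as the span of eight in ten; this step belongs to those counted and lies above that span. Should a further step of the class come up, the estimate of the barrier in the conductor-like model of toluene is the value in the gas phase plus 1.1 kcal/mol, plus or minus 0.7 kcal/mol, the farthest that the span runs from its median; such a margin leaves the continuum model's own error aside; the margin of this class is larger than half of its median shift (0.7 kcal/mol against 1.1 kcal/mol): in eight of ten counted steps the barrier shifts the same way, by +0.4 kcal/mol at one end and +1.5 kcal/mol at the other. Carried out on this step, the rule gives 18.9 kcal/mol plus 1.1 kcal/mol, that is 20.0 kcal/mol, beside 20.6 kcal/mol computed in the conductor-like model of toluene, so that 0.6 kcal/mol lies between the two, inside the margin; with nothing added the gap would be 1.7 kcal/mol; the margin goes by the span's longer side, so a step past the end that lies nearer the median may still be inside it.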